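Start with the groups around the reacting atoms. The diene `[CH2:8]=[CH:5]/[CH:7]=[CH:6]/F` has a fluorine on its end carbon C6, while the other end, C8, is a plain methylene. In `[CH2:4]=[CH:2]C=O` the aldehyde group sits on C2, and C4 is the free methylene end. Two new bonds close a six-membered carbocycle: C6-C2 forms and C8-C4 forms. In the product `O=C[C@H:2]1[CH2:4][CH2:8][CH:5]=[CH:7][C@@H:6]1F` the fluorine-bearing carbon and the aldehyde-bearing carbon are therefore neighbours. C5-C7 rises to a double bond, while C8-C5, C7-C6 and C2-C4 drop to single bonds. The path looked at here is the exo one, with the aldehyde C=O s-cis to the reacting C2-C4 double bond.

Before any numbers, what a forecaster who saw only the structures made of it. The forecaster reasoned that the aldehyde group pulls down the empty orbital of the alkene partner, so the barrier should come out below that of a bare alkene. It thought that the fluorine helps only mildly through lone-pair donation. The forecaster expected the exo approach to cost a little extra. For the reaction energy, the forecaster argued that new sigma bonds are bought with pi bonds in a ring thought to carry no penalty, so the step should be strongly downhill. It assumed that lost conjugation of the fluorine and the aldehyde group would take something back.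

Convention for everything below: barriers are counted from the separated molecules; unless something else is named they are given in electronic energy, in the gas phase, at ωB97M-V/def2-TZVP//B3LYP-D3(BJ)/def2-SVP. For this saddle point the calculation finds a 17.1 kcal/mol barrier in electronic energy above the separated molecules at ωB97M-V/def2-TZVP//B3LYP-D3(BJ)/def2-SVP in the gas phase. The blind forecast of 21.5 kcal/mol for the barrier in electronic energy above the separated molecules at ωB97M-V/def2-TZVP//B3LYP-D3(BJ)/def2-SVP in the gas phase lies 4.4 kcal/mol over the calculated value. On the product side, the blind forecast of -39.0 kcal/mol for the reaction energy in electronic energy between the separate, relaxed molecules of the two sides at ωB97M-V/def2-TZVP//B3LYP-D3(BJ)/def2-SVP in the gas phase lies 7.2 kcal/mol over the calculated value.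

Now the same saddle point in other kinds of energy. Zero-point energy comes next: going from electronic energy to electronic energy with zero-point energy at B3LYP-D3(BJ)/def2-SVP in the gas phase raises the barrier, counted from the separated molecules, by 2.2 kcal/mol. For the enthalpy, going from electronic energy to enthalpy at B3LYP-D3(BJ)/def2-SVP in the gas phase raises the barrier, counted from the separated molecules, by 1.2 kcal/mol. The step to free energy is another matter: going from electronic energy to free energy (harmonic, 1 atm) at B3LYP-D3(BJ)/def2-SVP in the gas phase raises the barrier, counted from the separated molecules, by 14.9 kcal/mol. With the low modes treated after Grimme, going from electronic energy to free energy (low modes after Grimme, 1 atm) at B3LYP-D3(BJ)/def2-SVP in the gas phase raises the barrier, counted from the separated molecules, by 15.2 kcal/mol. Note to self on standard states: for a dissolved species the free energy refers to a fixed reference concentration of each species, whereas a gas refers to a fixed reference pressure. With that change of reference made, the number I carry forward is a 30.5 kcal/mol barrier in free energy (low modes after Grimme, 1 M) above the separated molecules at ωB97M-V/def2-TZVP//B3LYP-D3(BJ)/def2-SVP in the gas phase.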